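The question is what happens in `CC(C)CC[C:3][O:6]C.C[SiH3:5]>>CC(C)CC[C@H:3]([O:6]C)[SiH2:5]C`: which bonds change, how high the barrier stands and how the transition state looks.

On seeing the structures the forecaster thought that the oxygen lone pair would flow into the empty orbital on C3, and that this carbon would be strongly stabilized. The step drawn here, read from left to right, is an insertion of a singlet carbene into the Si-H bond of a hydrosilane. Partner A is `C[O:6][C:3]CCC(C)C`, which bears C3 and O6, and partner B is `C[SiH3:5]`, which bears H5 and Si5.

The drawing settles the bookkeeping. C3 carries the methoxy oxygen O6 and a branched alkyl chain and bears no hydrogen, while partner B has a methyl group and three hydrogens on silicon. C3-Si5 and C3-H5 form, and Si5-H5 breaks.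

The forecaster reasoned that the silicon-hydrogen bond of partner B would be long, weak and polarized, with hydride-like character on H5. The forecaster pictured a transition state in which the empty orbital on C3 would reach for H5 while the lone pair on C3 would start to bond to Si5. The forecaster argued that the methoxy group should raise the barrier because it would fill the orbital that had to take the hydride. The forecaster judged that the good hydride donor on silicon would hold the barrier down. It expected a strongly exothermic step, and it concluded that the transition state should come early. The forecaster expected Si5-H5 to be stretched only a little at that point, and C3-H5 should still be long. The forecaster inferred that H5 would swing onto carbon only beyond the transition state.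

How high is the climb? Energies are given in electronic energy at ωB97M-V/def2-TZVP//B3LYP-D3(BJ)/def2-SVP in the gas phase, unless something else is named, and a barrier is counted from the complex of the two partners. The calculation yields a barrier in electronic energy above the complex of the two partners at ωB97M-V/def2-TZVP//B3LYP-D3(BJ)/def2-SVP in the gas phase that comes to 4.5 kcal/mol. The blind forecast of 8.0 kcal/mol for the barrier in electronic energy above the complex of the two partners at ωB97M-V/def2-TZVP//B3LYP-D3(BJ)/def2-SVP in the gas phase lies 3.5 kcal/mol over the calculated value. The path closes in the product `CO[C@@H](CCC(C)C)[SiH2]C`, and the step comes with a reaction energy in electronic energy between the minima at the two ends of the path at ωB97M-V/def2-TZVP//B3LYP-D3(BJ)/def2-SVP in the gas phase that comes to -59.9 kcal/mol.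

What does reaching the saddle point cost each molecule? Each partner has to deform, and the electronic distortion energy of partner A at B3LYP-D3(BJ)/def2-SVP in the gas phase, 2.3 kcal/mol, is smaller than that of partner B, 8.9 kcal/mol. The two deformed partners then meet with an electronic interaction energy of -12.9 kcal/mol between the two distorted partners at the transition state at B3LYP-D3(BJ)/def2-SVP in the gas phase.

Next come the frontier orbitals of the separate partners. Partner A brings the HOMO of partner A at -5.3 eV at B3LYP-D3(BJ)/def2-SVP and the LUMO of partner A at -0.7 eV at B3LYP-D3(BJ)/def2-SVP. Partner B brings the HOMO of partner B at -8.9 eV at B3LYP-D3(BJ)/def2-SVP and the LUMO of partner B at 1.0 eV at B3LYP-D3(BJ)/def2-SVP. Across the pair, the gap from the HOMO of partner B to the LUMO of partner A at B3LYP-D3(BJ)/def2-SVP, 8.3 eV, is larger than the gap from the HOMO of partner A to the LUMO of partner B at B3LYP-D3(BJ)/def2-SVP, 6.3 eV.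

Charge and bonding need one convention: bond orders are Wiberg bond orders in the IAO basis and charges are IAO charges, at B3LYP-D3(BJ)/def2-SVP. As for the charge on each molecule, partner A has given up 0.10 e of charge at the transition state and partner B has taken up 0.10 e of charge at the transition state.

How far has each distance moved at the saddle point? The path opens with Si5-H5 measuring 1.49 Å at the reactant end of the path, and the optimised saddle point has Si5-H5 measuring 1.54 Å at the transition state. The forecast of 1.60 Å for Si5-H5 is 0.06 Å longer than the calculated value and counts as a hit. Turning to carbon and hydrogen, the structures have C3-H5 measuring 1.11 Å at the product end of the path and C3-H5 measuring 2.02 Å at the transition state. The forecast of 1.65 Å for C3-H5 is 0.37 Å shorter than the calculated value. Carbon and silicon show C3-Si5 measuring 2.23 Å and C3-Si5 measuring 1.92 Å at the product end of the path.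

How far have the bonds come, then, in electronic terms? The saddle point carries a C3-Si5 bond order of 0.41 at the transition state, a C3-H5 bond order of 0.17 and an Si5-H5 bond order of 0.75. Beside them stands an O6-C3 bond order of 1.35. Expressed as progress, C3-Si5 stands at 45% of its change in bond order, and C3-H5 stands at 18% of its change in bond order. For the bond that silicon gives up, Si5-H5 stands at 21% of its change in bond order. On average the three forming and breaking bonds stand at 28% of their change in bond order. The blind forecast that the transition state would be early holds: the transition state is early.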